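`CC[C:1]#[N+:2][C-:4](C)[CH:5]=[C:3](C)[CH3:7]`

H7-C1 forms and H7-C7 breaks on the way across `CC[C:1]#[N+:2][C-:4](C)[CH:5]=[C:3](C)[CH3:7]>>CC/[CH:1]=[N:2]/[C:4](C)=[CH:5]\[C:3](C)=[CH2:7]`. The step drawn here, read from left to right, is a [1,6] shift of hydrogen from a methyl group, cis to the dipole on the far carbon of the vinyl group, to the nitrile carbon of a C-vinyl nitrile ylide, giving a 2-azatriene. In the reactant `CC[C:1]#[N+:2][C-:4](C)[CH:5]=[C:3](C)[CH3:7]`, the formal charges stand on two neighbouring atoms: N2 is positive and C4 is negative. C1 carries an ethyl group and a triple bond to N2. C4 carries a methyl group and has single bonds to N2 and to C5. C5 bears one hydrogen and a double bond to C3. C3 carries two methyl groups, and C7 is the carbon of the one that gives up H7. Six heavy atoms run in a chain of bonds from C1 through N2, C4, C5 and C3 to C7, and H7 passes between the two ends of that chain. The product `[CH2:7]=[C:3](C)/[CH:5]=[C:4](C)\[N:2]=[CH:1]\CC` is drawn with no formal charges. C1 now bears the former H7 beside its ethyl group and has a double bond to N2. C7 is a methylene end. C7-C3 rises to a double bond, C5-C4 rises to a double bond, and C3-C5 drops to a single bond. On geometries from B3LYP-D3(BJ)/def2-SVP throughout: electronic energies in the gas phase, with barriers from the reactant at its lowest located minimum. +1.3 kcal/mol: by so much this step's barrier moves from B3LYP-D3(BJ)/def2-SVP, 11.0 kcal/mol, to B3LYP-D3(BJ)/def2-TZVP, 12.3 kcal/mol. In its class the 166 steps computed alike have a median move of +1.4 kcal/mol; eight of ten moves range from +1.1 kcal/mol to +1.7 kcal/mol: this step lies inside that span. The barrier at B3LYP-D3(BJ)/def2-TZVP of a next step computed alike is estimated by its barrier at B3LYP-D3(BJ)/def2-SVP with the class's median added, give or take 0.3 kcal/mol: in eight of ten cases or more a counted step stayed within the allowance. Before anything is added, this step's two barriers stand 1.3 kcal/mol apart; the median puts the sum at 12.4 kcal/mol, a distance of 0.1 kcal/mol: within the allowance. This step is one of the 166 steps counted.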